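What do the drawn structures alone give? The diene `[CH:9]1=[CH:1]C2([CH:8]=[CH:2]1)CC2` is a five-membered ring in which C1, C9, C2 and C8 carry the two double bonds, and both of its ends, C1 and C8, are bonded to one spiro carbon that also belongs to a cyclopropane. The partner `[CH2:3]=[CH:6]C=O` has a terminal methylene carbon, C3, and next to it C6, which bears the aldehyde group. In the product `O=C[C@H:6]1[CH2:3][C@H:1]2[CH:9]=[CH:2][C@@H:8]1C21CC1` two new bonds appear: C1-C3 forms and C8-C6 forms. C1-C9 drops to a single bond, C2-C8 drops to a single bond, and C3-C6 drops to a single bond, while C9-C2 rises to a double bond. At the saddle point the reacting atoms form a ring of six atoms, and its shape is endo, with the aldehyde's carbonyl group s-cis to the reacting C3-C6 double bond. That saddle point and the minima on both sides were optimised at B3LYP-D3(BJ)/def2-SVP; every other level enters as a single point on those geometries.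

A sceptic asks at once what a barrier for this step refers to. The convention comes before any energy: barriers are counted from the separated molecules; unless something else is named they are given in electronic energy, in the gas phase, at B3LYP-D3(BJ)/def2-SVP.

How much does the number move when the level changes, and in which direction? Taking the two other levels in turn, set against B3LYP-D3(BJ)/def2-SVP, M06-2X/def2-SVP//B3LYP-D3(BJ)/def2-SVP raises the barrier, counted from the separated molecules, by 3.1 kcal/mol, both in electronic energy in the gas phase. What does the next level do? Here, set against B3LYP-D3(BJ)/def2-SVP, ωB97M-V/def2-TZVP//B3LYP-D3(BJ)/def2-SVP raises the barrier, counted from the separated molecules, by 6.1 kcal/mol, both in electronic energy in the gas phase.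

Which heights stand behind these shifts? The calculation gives them in the same order of levels: with the saddle point and the minima on both sides kept as optimised at B3LYP-D3(BJ)/def2-SVP, the barrier in electronic energy above the separated molecules in the gas phase comes to 7.6 kcal/mol at B3LYP-D3(BJ)/def2-SVP, 10.6 kcal/mol at M06-2X/def2-SVP and 13.7 kcal/mol at ωB97M-V/def2-TZVP.

What remains to be known is the energy change from one side of the step to the other. At the geometry's own level the calculation gives a reaction energy of -22.9 kcal/mol in electronic energy between the separate, relaxed molecules of the two sides at B3LYP-D3(BJ)/def2-SVP in the gas phase. The next level in the row yields a reaction energy of -27.8 kcal/mol in electronic energy between the separate, relaxed molecules of the two sides at M06-2X/def2-SVP//B3LYP-D3(BJ)/def2-SVP in the gas phase. For the third level the calculation gives a reaction energy of -25.6 kcal/mol in electronic energy between the separate, relaxed molecules of the two sides at ωB97M-V/def2-TZVP//B3LYP-D3(BJ)/def2-SVP in the gas phase.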